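`C/[C:8](=[CH:5]/[CH:3]=[N:4]/c1ccco1)[O:1][SiH:6](C)C`

N4-Si6 and O1-Si6 are the two bonds at issue in the reaction `C/[C:8](=[CH:5]/[CH:3]=[N:4]/c1ccco1)[O:1][SiH:6](C)C>>C[C:8](/[CH:5]=[CH:3]\[N:4](c1ccco1)[SiH:6](C)C)=[O:1]`. The step drawn here, read from left to right, is a 1,5-shift of a silyl group from oxygen to nitrogen. The reactant is one neutral molecule built on an open chain of five atoms, O1, C8, C5, C3 and N4, with the silicon atom Si6 attached at the oxygen end. Si6 carries one hydrogen and two methyl groups, and these three substituents stay on it throughout the drawn change. O1 has two neighbours, C8 and Si6, and this end of the molecule is an enol silyl ether. C8 bears a methyl group and is joined by a double bond to C5. C5 bears one hydrogen and is joined by a single bond to C3. C3 bears one hydrogen and is joined by a double bond to N4, the nitrogen of an imine. N4 has the furan ring as its other neighbour, attached through the ring carbon next to the ring oxygen. This five-membered ring carries no further substituent and has no reacting atom. As drawn, O1 and C3 stand cis across the double bond between C8 and C5. N4-Si6 forms and O1-Si6 breaks, so Si6 passes from the oxygen end of the chain to the nitrogen end. Along the chain, C3-C5 rises to a double bond and C8-O1 rises to a double bond, while N4-C3 drops to a single bond and C5-C8 drops to a single bond. The product, `C[C:8](=[O:1])/[CH:5]=[CH:3]\[N:4](c1ccco1)[SiH:6](C)C`, is an isomer of the reactant with a ketone at C8, O1 now being its carbonyl oxygen. Its N4 bears three groups, namely C3, the furan ring and the silyl group, and C8 and N4 stand cis across the new double bond between C3 and C5. B3LYP-D3(BJ)/def2-SVP for energies, geometries and harmonic frequencies alike, an ideal gas at 298.15 K and 1 atm; in this class one molecule passes through the saddle point, and barriers count from the reactant at its lowest located minimum. The Gibbs free energy of activation is the electronic barrier plus the changes in zero-point energy and thermal enthalpy, plus the entropy term, which is minus the temperature times the change in entropy. The barrier goes from 8.0 kcal/mol in electronic energy to 10.4 kcal/mol in free energy: by +2.4 kcal/mol. The entropy term alone comes to +2.7 kcal/mol: a single molecule keeps its translation and nearly all its rotation on the way to the saddle point. In the 46 reactions counted for this class the median correction is +2.3 kcal/mol, four in five from +1.7 kcal/mol to +3.6 kcal/mol; here it lies inside that range. Among these reactions a correction of +2.3 kcal/mol brought the electronic barrier to the one in free energy, within a margin of 1.3 kcal/mol, in at least four cases in five. Here: 8.0 kcal/mol plus 2.3 kcal/mol makes 10.3 kcal/mol, against 10.4 kcal/mol computed: 0.1 kcal/mol apart, inside the margin.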